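In `c1cc([C@H:7]2[CH:4]=[CH:5][O:8]2)ccn1>>c1cc(/[CH:7]=[CH:4]/[CH:5]=[O:8])ccn1`, which bonds between the labelled atoms have to be made and broken, and what sits on each reacting atom?

The step drawn here, read from left to right, is a four-electron ring opening of a 2H-oxete.

One bond has to be broken, O8-C7, and no new connection between atoms has to be made. The other three changes are changes of order between atoms that stay joined: O8-C5 rises to a double bond, C4-C7 rises to a double bond, and C5-C4 drops to a single bond.

The reactant is a neutral four-membered ring of three carbons and one oxygen, with one carbon-carbon double bond in it. Its ring atoms run C7, C4, C5, O8 and back to C7. C7 is the saturated ring carbon and the one stereocentre of the molecule; it is bonded to C4 and O8, and it bears one hydrogen and a pyridine ring. The pyridine is attached through the ring carbon opposite its nitrogen, and that nitrogen stands outside the labelled atoms. C4 and C5 are the two alkene carbons, and each bears one hydrogen and no other group. O8 is the ring oxygen, joined by single bonds to C5 and C7. The one substituent of the ring therefore stands on C7, at one end of the bond that breaks.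

What is new in the product is an aldehyde group, in which O8 is a carbonyl oxygen bonded to C5 alone, and a carbon-carbon double bond between C4 and C7, drawn trans, with the pyridine ring on C7 and the aldehyde carbon on C4. The four-membered ring and the stereocentre at C7 are gone.

B3LYP-D3(BJ)/def2-SVP for energies, geometries and harmonic frequencies alike, an ideal gas at 298.15 K and 1 atm; in this class one molecule passes through the saddle point, and barriers count from the reactant at its lowest located minimum.

From electronic to Gibbs free energy a barrier adds three changes: zero-point energy, thermal enthalpy, and entropy times minus the temperature.

The barrier goes from 18.9 kcal/mol in electronic energy to 18.0 kcal/mol in free energy: by -0.9 kcal/mol.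

Four in five of 212 counted reactions of the class show a correction from -2.6 kcal/mol to -1.0 kcal/mol, median -1.9 kcal/mol; here it lies over that range.

For a further reaction of the class: its electronic barrier less 1.9 kcal/mol, margin 0.9 kcal/mol: enough in at least four of five counted reactions.

Here: 17.0 kcal/mol with the median correction, 18.0 kcal/mol by the calculation: 1.0 kcal/mol apart, outside the margin.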